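The same two molecules stand at the start of four paths. The diene `Cl[C:9]([CH:6]=[CH2:4])=[CH2:3]` has chlorine on C9, with C9 double-bonded to C3 and joined to C6, and C6 double-bonded to C4. Its partner `COC(=O)[C:1](Cl)=[CH2:5]` carries chlorine and the ester group on C1, which is double-bonded to the methylene end C5.

The ends of the diene are C3 and C4, the partner offers C1 and C5, and two pairings exist. C4-C5 and C3-C1 form on the meta paths; C4-C1 and C3-C5 form on the para paths. Whichever pairing closes, C1-C5 drops to a single bond, C4-C6 and C9-C3 drop to single bonds, and C6-C9 rises to a double bond. Each pairing goes by two names, endo and exo, which gives endo meta, exo para, exo meta and endo para. The products are six-membered rings: `COC(=O)[C@]1(Cl)CCC=C(Cl)C1` from the endo meta path, `COC(=O)[C@@]1(Cl)CCC=C(Cl)C1` from the exo meta path, and `COC(=O)[C@]1(Cl)CC=C(Cl)CC1` from both para paths. The two meta products are drawn as mirror images, but the hand is arbitrary, as each path gives both enantiomers. What happens to the new bonds at each transition state, and how high is each barrier?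

Start with the endo meta path, where the reacting atoms form a ring of six atoms, endo and with the ester carbonyl s-cis to the C1-C5 double bond. For the bonds, the bond orders are of Wiberg's kind, in the IAO basis and the charges are IAO charges, at B3LYP-D3(BJ)/def2-SVP. How far has each new bond come here? In the calculation, C4-C5 has made 46% of its change in bond order at the transition state of the endo meta path, and C3-C1 has made 24% of its change in bond order.

How high does this transition state stand? For the energies, what follows is electronic energy at ωB97M-V/def2-TZVP on geometries from B3LYP-D3(BJ)/def2-SVP in the gas phase wherever nothing else is named, with each barrier counted from the separated molecules. The endo meta path has a barrier of 17.5 kcal/mol in electronic energy above the separated molecules at ωB97M-V/def2-TZVP//B3LYP-D3(BJ)/def2-SVP in the gas phase on the endo meta path.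

The exo para path brings the other pairing, again through a ring of six reacting atoms, here exo and with the ester carbonyl s-cis to C1-C5. How far have its bonds come? C4-C1 has made 21% of its change in bond order at the transition state of the exo para path, and C3-C5 has made 48% of its change in bond order. This path comes to a barrier of 17.6 kcal/mol in electronic energy above the separated molecules at ωB97M-V/def2-TZVP//B3LYP-D3(BJ)/def2-SVP in the gas phase on the exo para path.

The exo meta path shares the pairing of the endo meta path, with a ring of six reacting atoms, exo and with the ester carbonyl s-cis to C1-C5. What do its new bonds show? Here C4-C5 has made 45% of its change in bond order at the transition state of the exo meta path, and C3-C1 has made 24% of its change in bond order. It shows a barrier of 18.4 kcal/mol in electronic energy above the separated molecules at ωB97M-V/def2-TZVP//B3LYP-D3(BJ)/def2-SVP in the gas phase on the exo meta path.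

The endo para path remains, with the para pairing and a ring of six reacting atoms, endo and with the ester carbonyl s-cis to C1-C5. What do its new bonds show? C4-C1 has made 20% of its change in bond order at the transition state of the endo para path, and C3-C5 has made 49% of its change in bond order. The path has a barrier of 16.9 kcal/mol in electronic energy above the separated molecules at ωB97M-V/def2-TZVP//B3LYP-D3(BJ)/def2-SVP in the gas phase on the endo para path.

Do any of these barriers stand apart? Take the two endo paths. The barrier in electronic energy above the separated molecules at ωB97M-V/def2-TZVP//B3LYP-D3(BJ)/def2-SVP in the gas phase of the endo meta path and that of the endo para path lie 0.6 kcal/mol apart, which counts as about the same. On that gap, the endo para path and the endo meta path lie too close to name a winner. Across the four paths the calculation has a range of 1.5 kcal/mol between the lowest and the highest value of the barrier in electronic energy above the separated molecules at ωB97M-V/def2-TZVP//B3LYP-D3(BJ)/def2-SVP in the gas phase in the series. For the para pair, the barrier in electronic energy above the separated molecules at ωB97M-V/def2-TZVP//B3LYP-D3(BJ)/def2-SVP in the gas phase on the endo para path, 16.9 kcal/mol, and that on the exo para path, 17.6 kcal/mol, are about the same. For the meta pair, the barrier in electronic energy above the separated molecules at ωB97M-V/def2-TZVP//B3LYP-D3(BJ)/def2-SVP in the gas phase on the exo meta path, 18.4 kcal/mol, and that on the endo meta path, 17.5 kcal/mol, are about the same.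

And the reaction energies of the four ring closures? In rising order of the reaction energy in electronic energy between the separate, relaxed molecules of the two sides at ωB97M-V/def2-TZVP//B3LYP-D3(BJ)/def2-SVP in the gas phase: the endo para path, -50.7 kcal/mol, and the endo meta path, -50.3 kcal/mol, and the exo para path, -50.0 kcal/mol, and the exo meta path, -49.8 kcal/mol, about the same. The gap between the two meta reaction energies, like that between the two para ones, can only come from the conformers computed.

Where do the transition states lie between the starting molecules and the products? The transition state is early in all four paths.

Which new bond has come further on each path? On the meta side, at the transition state of the endo meta path, C3-C1 is less advanced than C4-C5, and at the transition state of the exo meta path, C3-C1 is less advanced than C4-C5. On the para side, C3-C5 is further along than C4-C1 at the transition state of the exo para path, and at the transition state of the endo para path, C3-C5 is further along than C4-C1.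

What charge does C1 carry at these transition states? The meta side shows a charge of -0.07 e on C1 at the transition state of the endo meta path and a charge of -0.07 e on C1 at the transition state of the exo meta path. The para side shows a charge of -0.08 e on C1 at the transition state of the exo para path and a charge of -0.09 e on C1 at the transition state of the endo para path.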